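Look at the starting material with me, `O=C1CCC[CH2:5][C@H:3]1[O:1][CH:2]=[O:8]`. You have a six-membered carbon ring that carries a ketone. The carbon next to that ketone, C3, bears a formate ester through O1. O1 is tied to the formyl carbon C2, and C2 carries the carbonyl oxygen O8. On the other side of C3 sits C5, a ring methylene carbon, and one of its hydrogens is H5. The products are formic acid, `O=CO`, and the ring enone `O=C1C=CCCC1`.

Which bonds have to change? H5-O8 forms. H5-C5 breaks, and C3-O1 breaks. C5-C3 rises to a double bond. Inside the formate, O1-C2 rises to a double bond and C2-O8 drops to a single bond. Count the reacting atoms: O8, C2, O1, C3, C5 and H5 make a ring of six atoms at the transition state.

What would you expect from the drawing alone? The forecaster reasoned that the ester needs no outside reagent, so the whole event should pass through one transition state. It reasoned that positive character would build on C3 as the ester oxygen departs, and that the neighbouring ketone should tolerate this poorly. The forecaster thought this would push the barrier above that of a plain secondary formate. It expected the conjugation of the new double bond with the ketone to be only partly developed at the top, and it expected no special help for H5 from the ketone. The same ketone, the forecaster argued, would shift the transition state toward even participation of the hydrogen transfer, that is, toward a central position. Still, it guessed that C3-O1 would change before H5-O8.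

Now walk the path. Two conventions before any number: energies are given in electronic energy at B3LYP-D3(BJ)/def2-SVP in the gas phase, unless something else is named, and a barrier is counted from the minimum at the reactant end of the path; and bond orders are Wiberg bond orders in the IAO basis.

Where do the atoms stand near the reactant end of the stretch? Look at the distance from H5 to O8 and at the ester bond on C3: 5% into the stretch of the path in which the bonds change, the electronic energy at B3LYP-D3(BJ)/def2-SVP in the gas phase stands at 14.9 kcal/mol above the minimum at the reactant end of the path; H5-O8 is 1.89 Å long (bond order 0.03), H5-C5 is 1.09 Å long (0.89), C3-O1 is 1.62 Å long (0.81).

Next, keep your eye on the hydrogen between its two partners and go on to the top of the profile. Where is that top? The transition state comes at 61% of the stretch of the path in which the bonds change. At that place, 61% into the stretch of the path in which the bonds change, the electronic energy at B3LYP-D3(BJ)/def2-SVP in the gas phase stands at 42.4 kcal/mol above the minimum at the reactant end of the path; H5-O8 is 1.36 Å long (bond order 0.33), H5-C5 is 1.28 Å long (0.49), C3-O1 is 2.04 Å long (0.33).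

How high is the climb? For this elimination the calculation finds a barrier of 42.4 kcal/mol in electronic energy above the minimum at the reactant end of the path at B3LYP-D3(BJ)/def2-SVP in the gas phase. A single-point energy on the same geometries yields a barrier of 48.1 kcal/mol in electronic energy above the minimum at the reactant end of the path at ωB97M-V/def2-TZVP//B3LYP-D3(BJ)/def2-SVP in the gas phase. On the height, then, the blind forecast of 46.0 kcal/mol for the barrier in electronic energy above the minimum at the reactant end of the path at B3LYP-D3(BJ)/def2-SVP in the gas phase was 3.6 kcal/mol too high.

How many stages does the path have? The blind forecast that the path would run in one stage holds: the path has a single stage. As to where the top lies, the forecast that the transition state would be central holds: judged by how far the bond changes have come, the transition state is central.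

That leaves the sequence of the bonds, and here you can set the midpoints side by side. C3-O1 is half changed at 55% of the stretch of the path in which the bonds change. For the two bonds to the hydrogen, H5-C5 is half changed at 62% of that stretch, and H5-O8 is half changed at 64% of that stretch. Concerning the sequence itself, the blind forecast that C3-O1 would change before H5-O8 along the path has the numbers leaning in its favour: they put C3-O1 ahead, though not by enough on every measure for a firm call.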